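In `C[CH:7]=[N+:3]=[N-:8].CC[C:6]#[C:1]C(=O)OC>>CC[C:6]1=[C:1](C(=O)OC)[N:8]=[N:3][C@H:7]1C` two bonds have to be made, C7-C6 and N8-C1, and none has to be broken outright. As drawn, from left to right, this step is a 1,3-dipolar cycloaddition of a diazo compound to an alkyne.

What does the diazo compound bring? `C[CH:7]=[N+:3]=[N-:8]` is diazoethane. C7 is its carbon end: it bears a methyl group and one hydrogen and is double-bonded to N3. N3 is the central nitrogen and carries the formal positive charge. N8 is the terminal nitrogen, carries the formal negative charge and is bonded to N3 alone.

And the alkyne? `CC[C:6]#[C:1]C(=O)OC` is a methyl ester with its triple bond between C6 and C1. C6 bears an ethyl group. C1 bears the ester group, joined through its carbonyl carbon. Neither alkyne carbon has a hydrogen.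

Which end goes to which? As drawn, C7 joins C6, the alkyne carbon with the ethyl group, and the terminal nitrogen N8 joins C1, the alkyne carbon with the ester group.

What becomes of the bonds already present? C7-N3 drops to a single bond. C6-C1 drops to a double bond. N3-N8 is drawn as a double bond in both the diazo compound and the product, and the formal charges on N3 and N8 do not appear in the product.

What is new in the product? `CC[C:6]1=[C:1](C(=O)OC)[N:8]=[N:3][C@H:7]1C` holds a ring of five atoms: C7, C6, C1, N8 and N3. C7 is now a saturated ring carbon with its methyl group and hydrogen, drawn with a defined configuration.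

Counted from the separated molecules: electronic energies, gas phase, geometries from B3LYP-D3(BJ)/def2-SVP throughout. This step's barrier is 8.4 kcal/mol at B3LYP-D3(BJ)/def2-SVP and 10.0 kcal/mol at B3LYP-D3(BJ)/def2-TZVP: it moves by +1.6 kcal/mol. Its class, 226 steps computed alike, has a median of +2.8 kcal/mol for that change, with eight of ten from +1.8 kcal/mol to +4.6 kcal/mol: this step lies under the lower end of that span. What to allow for on a next step of this class computed alike: 1.8 kcal/mol around the barrier at B3LYP-D3(BJ)/def2-SVP with the class's median added, as in eight of ten or more of these steps. Held against this step: the sum, 11.2 kcal/mol, lies 1.2 kcal/mol from the barrier at B3LYP-D3(BJ)/def2-TZVP, 10.0 kcal/mol: inside the allowance.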